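In `CO[B:5](OC)[C@@H:8]1[CH:1]=[CH:4][CH:2]=[C:3]1F>>CO[B:5](OC)[C@:3]1(F)[CH:8]=[CH:1][CH:4]=[CH:2]1`, B5-C3 forms and B5-C8 breaks. As drawn, from left to right, this step is a [1,5]-sigmatropic shift of a boryl group around a cyclopentadiene ring. The reactant, `CO[B:5](OC)[C@@H:8]1[CH:1]=[CH:4][CH:2]=[C:3]1F`, is a cyclopentadiene whose five-membered ring runs from C8 through C1, C4 and C2 to C3 and closes back on C8. C8 is the saturated ring carbon: it bears a hydrogen atom and the boron atom B5, which carries two methoxy groups. The ring's two double bonds are C4-C1 and C3-C2. C3, a ring neighbour of C8, is a doubly bonded carbon that bears a fluorine atom, and C1, the other ring neighbour of C8, bears a hydrogen atom. In the product the saturated ring carbon is C3, which now bears the fluorine atom and B5, while C8 is a doubly bonded carbon with its hydrogen atom: C8-C1 rises to a double bond, C2-C4 rises to a double bond, C3-C2 drops to a single bond and C4-C1 drops to a single bond. Both barriers are electronic energies in the gas phase, counted from the reactant at its lowest located minimum, on geometries from B3LYP-D3(BJ)/def2-SVP. At B3LYP/def2-SVP this step's barrier is 22.1 kcal/mol, at B3LYP-D3(BJ)/def2-SVP 21.7 kcal/mol: a move by -0.4 kcal/mol. The class's own record, 61 steps computed alike: a median move of 0.0 kcal/mol, eight of ten from -0.9 kcal/mol to +0.8 kcal/mol: this step lies inside that span. The class's median move is small, 0.0 kcal/mol, so it is the allowance that counts; what carries over to a next step computed alike is the barrier at B3LYP/def2-SVP plus the class's median, with an allowance of 0.9 kcal/mol, as an estimate of the barrier at B3LYP-D3(BJ)/def2-SVP: eight of ten or more of the counted steps lay inside. If nothing is added, this step's barrier at B3LYP/def2-SVP is 0.4 kcal/mol off the one at B3LYP-D3(BJ)/def2-SVP; the sum with the median, 22.1 kcal/mol, is 0.4 kcal/mol off, within the allowance. The 61 steps counted do not include this step.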